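`CC[C@@:7]1(CC#N)[CH2:9][C:6](=O)[O:2]1>>CC[C:7](CC#N)=[CH2:9].O=[C:6]=[O:2]`

`CC[C@@:7]1(c2cc(F)cc(F)c2)[CH2:9][C:6](=O)[O:2]1>>CC[C:7](c1cc(F)cc(F)c1)=[CH2:9].O=[C:6]=[O:2]`

Each of the two reactions drawn here, read from left to right, is a loss of carbon dioxide from a beta-lactone ([2+2] cycloreversion to an alkene).

The one change between the two structures is the group on C7: the cyanomethyl member carries a cyanomethyl group there, a methylene bearing a cyano group, and the 3,5-difluorophenyl member carries a 3,5-difluorophenyl group, a benzene ring joined through one carbon, with a fluorine at each of the two meta positions. Everything else in the two drawings is shared. Each reactant is a lactone with a four-membered ring. Walking round that ring from C7, you meet the ring oxygen O2, then the carbonyl carbon C6, then the methylene carbon C9, which closes back onto C7. C6 also carries the carbonyl oxygen outside the ring, and C7 also carries an ethyl group. Draw the arrows round the ring and two bonds break, C9-C6 and C7-O2, so the ring opens into two molecules. C9-C7 rises to a double bond. O2-C6 rises to a double bond as well. The changed group therefore sits directly on a reacting atom: C7 is an end of the breaking C7-O2 bond and of the new alkene. One product is that alkene, with C9 as its terminal methylene and with the ethyl group and the changed group both on C7. The other product is carbon dioxide, built from C6 and its two oxygens.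

A barrier means, for both members, the height above the reactant at its lowest located minimum; both kinds of energy are computed on one set of geometries, optimised at B3LYP-D3(BJ)/def2-SVP, with the harmonic frequencies from there; gaps of 1.0 kcal/mol or less are left uncalled; the barriers are given at B3LYP-D3(BJ)/def2-SVP, in the gas phase, all of them; the free energies are for 298.15 K, each molecule taken as an ideal gas at 1 atm.

In electronic energy one finds a barrier of 35.8 kcal/mol for the cyanomethyl member and of 34.0 kcal/mol for the 3,5-difluorophenyl member; the 3,5-difluorophenyl member's is the lower by 1.8 kcal/mol.

In free energy the barrier is 32.6 kcal/mol for the cyanomethyl member and 30.6 kcal/mol for the 3,5-difluorophenyl member; the gap is 2.0 kcal/mol, and the lower barrier is the 3,5-difluorophenyl member's.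

From electronic energy to free energy the cyanomethyl member's barrier moves by -3.2 kcal/mol and the 3,5-difluorophenyl member's by -3.4 kcal/mol; the gap between the two, counted as the 3,5-difluorophenyl member's barrier less the cyanomethyl member's, changes from -1.8 kcal/mol to -2.0 kcal/mol, by 0.2 kcal/mol.

Over 196 counted pairs, made of 106 reactions of this class, a barrier's move has a median size of 3.1 kcal/mol, a gap's move one of 0.3 kcal/mol, and eight of ten gaps move by no more than 0.7 kcal/mol; where the gap is called in electronic energy, in 151 pairs, the order holds in free energy in 142, turns in none and is too close to call in 9; this pair is among those counted.

Where a further pair of the class comes in, the estimate of the gap in free energy is the gap in electronic energy, to within 0.7 kcal/mol in eight cases of ten; a barrier by itself moves by 3.1 kcal/mol in the median, at least twice as far as a gap (0.3 kcal/mol); how true the harmonic treatment is lies outside these numbers.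

This pair's own move of the gap, 0.2 kcal/mol, lies within the 0.7 kcal/mol that covers eight cases of ten; and the order stands: the lower barrier is the 3,5-difluorophenyl member's in electronic energy and in free energy.

How often such an estimate holds was counted on some computed cases of the class; for further cases it may hold less often.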